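`Cl[C:3]#[N+:5][O-:2].O=C(c1ccco1)[CH:7]=[CH2:9]`

Chlorine sits on C3 and a ketone carbonyl sits on C7 in the reaction as drawn, `Cl[C:3]#[N+:5][O-:2].O=C(c1ccco1)[CH:7]=[CH2:9]>>O=C(c1ccco1)[C@@H:7]1[C:3](Cl)=[N:5][O:2][CH2:9]1`. As drawn, from left to right, this step is a 1,3-dipolar cycloaddition of a nitrile oxide to an alkene.

The nitrile oxide is a small molecule of four heavy atoms. Its C3 carries the chlorine and is joined by a triple bond to N5. N5 bears a formal positive charge and is bonded to O2, which bears a formal negative charge. The alkene partner is a vinyl ketone. Its C7 and C9 are joined by a double bond. C7 carries one hydrogen and the carbonyl carbon, and that carbonyl carbon is bonded in turn to a furan ring, at the ring carbon next to the ring oxygen. C9 is a methylene end with two hydrogens. The carbonyl group and the furan ring take no part in the bond changes as drawn.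

Two bonds form in this step. C3-C7 joins the carbon of the nitrile oxide to the alkene carbon that carries the carbonyl group, and O2-C9 joins the oxygen of the nitrile oxide to the methylene end. In the same step C7-C9 drops to a single bond and C3-N5 drops to a double bond. The product holds a new ring of five atoms, in the sequence C7, C3, N5, O2, C9, and it has lost both formal charges. In that ring C3 keeps its chlorine, and C7, drawn with a defined configuration, keeps its hydrogen and the furyl ketone group.

Barriers from the complex of the two partners, in electronic energy, in the gas phase, on geometries optimised at B3LYP-D3(BJ)/def2-SVP. Counted from the separated molecules this step's barrier at M06-2X/def2-TZVP is 10.1 kcal/mol: the two first bind to a complex 3.9 kcal/mol below them, and it is from that complex that the climb to the saddle point starts; so the barriers here count from it. Between M06-2X/def2-TZVP and ωB97M-V/def2-TZVP this step's barrier moves by -3.0 kcal/mol: from 14.0 kcal/mol to 11.0 kcal/mol. Over 1,474 steps of the class, computed alike, that change has a median of -2.7 kcal/mol; its middle eight tenths run from -3.3 kcal/mol to -1.8 kcal/mol: this step lies inside that span. Add the class's median to a barrier at M06-2X/def2-TZVP: in eight of ten or more of these steps the sum lay within 0.9 kcal/mol of the barrier at ωB97M-V/def2-TZVP; on a next step of the class allow for as much. This step's own sum, 11.3 kcal/mol, misses its barrier at ωB97M-V/def2-TZVP by 0.3 kcal/mol: within the allowance; taken as it is, the barrier at M06-2X/def2-TZVP misses that at ωB97M-V/def2-TZVP by 3.0 kcal/mol; this step is one of the 1,474 steps counted.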